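Question: for the step `CC(=O)[C:8]#[N+:5][S-:2].C1CC1[C:7](C1CC1)=[O:4]>>CC(=O)[C:8]1=[N:5][S:2][O:4][C:7]1(C1CC1)C1CC1`, trace what happens from the drawn structures to the barrier and the end of the path.

Which of the two new bonds has come further at the transition state, and how high is the climb to it?

The step drawn here, read from left to right, is a 1,3-dipolar cycloaddition of a nitrile sulfide to a carbonyl group. This way round is one of two ways in which these two partners could add; calculation alone does not settle which way such partners take in an experiment. Partner A is `CC(=O)[C:8]#[N+:5][S-:2]`, which bears S2, N5 and C8, and partner B is `[O:4]=[C:7](C1CC1)C1CC1`, which bears O4 and C7.

In partner A, C8 carries an acetyl group and is drawn with a triple bond to N5, and N5 is joined to S2. The drawing puts a formal positive charge on N5 and a formal negative charge on S2. In partner B, C7 is drawn with a double bond to O4 and carries two cyclopropyl rings. Two bonds form, C8-C7 and S2-O4. The product holds a five-membered ring. C8-N5 is drawn double in the product, and C7-O4 is drawn single there. The acetyl group therefore stands on one end of the first new bond, and both cyclopropyl rings stand on the other.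

How long are the two new bonds at the saddle point, and how far has each come? The optimised transition state has lengths of 1.92 Å for C8-C7 and 2.43 Å for S2-O4 at the transition state. The product end of the path has a C8-C7 distance of 1.54 Å at the product end of the path and an S2-O4 distance of 1.71 Å. By bond order is meant the Wiberg bond order in the IAO basis, by charge the IAO charge, at B3LYP-D3(BJ)/def2-SVP. The bond order of C8-C7 at the transition state, 0.47, is larger than that of S2-O4, 0.28. C8-C7 stands at 49% of its change in bond order at the transition state, and S2-O4 stands at 33% of its change in bond order. At the transition state, C8-C7 is further along than S2-O4. The two bonds drawn as multiple bonds in the partners show C8-N5 with a bond order of 1.94 at the transition state and C7-O4 with a bond order of 1.43.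

Where does the saddle point lie between the two ends? The two forming bonds have made 41% of their change in bond order on average, and the saddle point is central. What is the shape of the path? The path runs in one stage.

What happens to the charge on the atoms of the new sulfur-oxygen link? The calculation has a charge of 0.02 e on S2 at the reactant end of the path and a charge of 0.30 e on S2 at the transition state. On the oxygen side, it has a charge of -0.45 e on O4 at the reactant end of the path and a charge of -0.49 e on O4 at the transition state.

How high is the climb? Unless the sentence names something else, read every energy as electronic energy with zero-point energy at ωB97M-V/def2-TZVP on geometries from B3LYP-D3(BJ)/def2-SVP in the gas phase and every barrier as measured from the complex of the two partners. The climb comes out as a 24.8 kcal/mol barrier at ωB97M-V/def2-TZVP//B3LYP-D3(BJ)/def2-SVP in the gas phase, in electronic energy with zero-point energy, above the complex of the two partners.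

What does it cost to bend each partner into its shape at the saddle point? The electronic distortion energy of partner A at B3LYP-D3(BJ)/def2-SVP in the gas phase, 23.8 kcal/mol, is larger than that of partner B, 14.7 kcal/mol. Once bent, the partners attract each other with an electronic interaction energy of -23.5 kcal/mol between the two distorted partners at the transition state at B3LYP-D3(BJ)/def2-SVP in the gas phase.

Where does the step end? The path closes with a reaction energy of -18.2 kcal/mol at ωB97M-V/def2-TZVP//B3LYP-D3(BJ)/def2-SVP in the gas phase, in electronic energy with zero-point energy, between the minima at the two ends of the path.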